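On the structures `c1cc(ccc1-c1cn2c(csc2n1)CC1S[C@H](NN=1)[N:9](CCC[CH2:8][Br:5])CCC)Br>>c1c(nc2n1c(CC1S[C@H](NN=1)[N+:9]1(CCC)CCC[CH2:8]1)cs2)-c1ccc(Br)cc1.[Br-:5]` the forecaster reasoned that a neutral molecule would have to give an ion pair. Read left to right, the step is a cyclisation in which an amine drives out bromide from its own chain.

What can be read off the drawing? In the reactant N9 carries a propyl group, a carbon of the sulfur-containing ring and a four-carbon chain, and that chain ends in C8 with Br5 on it. N9-C8 forms and C8-Br5 breaks. The product cation carries a new five-membered ring, beside a bromide anion.

What would that separation of charge cost? The forecaster reasoned that in the gas phase the price would be paid almost entirely by attraction between the ammonium centre and the departing bromide. It expected this cost to weigh on the barrier. Several things should lower the cost: the ring closure should be geometrically favourable, bromide should be a good leaving group, and C8 should be an open primary carbon. The forecaster argued that the two alkyl groups on N9 should make it electron-rich. It reasoned that the carbon bearing sulfur and nitrogen on N9 should withdraw some electron density. The forecaster concluded with one figure for the barrier. The forecaster reasoned that the same cost should stretch C8-Br5 strongly at the saddle point. It expected N9-C8 there to remain noticeably longer than in the product.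

The geometries and energies are those of OrbMol v2, a neural network potential. Values are gas-phase electronic energy, counted from the minimum on the reactant side.

What is the barrier, then? The calculation shows a 29.1 kcal/mol barrier. The blind guess of 24.0 kcal/mol for the barrier was 5.1 kcal/mol too low. And what is the energy balance between the two sides? The step comes out with a reaction energy that comes to -0.3 kcal/mol from start to end of the path, the products lying together as an ion pair. The path was followed from one starting conformer.

Wiberg bond orders stem from GFN2-xTB. With that in hand, how far has each bond changed at the transition state? The saddle point shows an N9-C8 bond order of 0.35 in the transition state alongside a C8-Br5 bond order of 0.52.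

What has to be known next is the length of the bond that breaks. The reactant has C8-Br5 measuring 1.95 Å at the path's start, and the transition state has C8-Br5 of length 2.57 Å at the saddle. The guess of 2.55 Å for C8-Br5 was 0.02 Å too short.

The remaining question concerns the bond that forms. The product has N9-C8 measuring 1.54 Å at the product end, and the transition state has N9-C8 measuring 1.98 Å at the saddle. The forecast of 2.05 Å for N9-C8 lay 0.07 Å too long. The potential stands in for ωB97M-V in def2-TZVPD.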